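Student: For the step `C[CH2:3][C@H:9](C#N)[O:7][CH:2]=[O:5]>>C/[CH:3]=[CH:9]\C#N.[O:7]=[CH:2][OH:5]`, how far did a forecast made from the structures alone land from the calculation?

Tutor: The forecaster thought that the carbonyl oxygen O5 would take H3 from C3 through a cyclic transition state while C9-O7 broke. Look at the drawing with that thought in mind. C3 carries the methyl group and H3, and it is bonded to C9. C9 carries the cyano group and O7. O7 is bonded to C2, and C2 is double bonded to O5. In the drawn step H3-O5 forms, while H3-C3 and C9-O7 break. C3-C9 rises to a double bond, O7-C2 rises to a double bond, and C2-O5 drops to a single bond. The two molecules that leave the step are `C/C=C\C#N` and `O=CO`.

The step drawn here, read from left to right, is an ester pyrolysis (syn elimination of an acid from a carboxylic or carbonic ester).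

Now take the cyano group, which stands on C9. The forecaster reasoned that it would oppose the positive character developing on C9 as C9-O7 broke. It reasoned that the new double bond would gain conjugation with the cyano group, and that this should be felt only in part at the transition state. The forecaster judged that the first effect would slightly outweigh the second. It concluded that the barrier should lie somewhat above that of a plain alkyl formate. The forecaster expected C9-O7 to be well stretched at the transition state, and H3 to stay some way from O5. It expected a central transition state.

With those expectations laid out, we can go through the calculation one question at a time, and energy is the natural place to begin. Unless something else is named, an energy here is an electronic energy at ωB97M-V/def2-TZVP on geometries from B3LYP-D3(BJ)/def2-SVP in the gas phase and a barrier is counted from the reactant at its lowest located minimum. For the step as a whole, the calculation yields a reaction energy that comes to 10.5 kcal/mol between the separate, relaxed molecules of the two sides, in electronic energy at ωB97M-V/def2-TZVP//B3LYP-D3(BJ)/def2-SVP in the gas phase.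

Does the surrounding medium touch the climb? At B3LYP-D3(BJ)/def2-SVP, in electronic energy, the SMD (solvation model based on density) continuum model of acetonitrile in place of the gas phase moves the barrier, counted from the reactant at its lowest located minimum, by 0.1 kcal/mol: the two values count as about the same. In the companion case, at B3LYP-D3(BJ)/def2-SVP, in electronic energy, the SMD (solvation model based on density) continuum model of toluene in place of the gas phase moves the barrier, counted from the reactant at its lowest located minimum, by 0.0 kcal/mol: the two values count as about the same.

Now for the height of the climb itself. One set of structures, the saddle point and the minima on both sides as optimised at B3LYP-D3(BJ)/def2-SVP, gives a barrier in electronic energy above the reactant at its lowest located minimum in the gas phase of 48.0 kcal/mol at B3LYP-D3(BJ)/def2-SVP, 59.7 kcal/mol at M06-2X/6-31G(d), 50.5 kcal/mol at PBE0-D3(BJ)/def2-SVP, 50.1 kcal/mol at PBE0-D3(BJ)/def2-TZVP and 54.4 kcal/mol at ωB97M-V/def2-TZVP. The blind forecast of 44.0 kcal/mol for the barrier in electronic energy above the reactant at its lowest located minimum at ωB97M-V/def2-TZVP//B3LYP-D3(BJ)/def2-SVP in the gas phase came out 10.4 kcal/mol too low.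

Next, let us look at the saddle point, and at how the path reaches it. Along the path the bonds change in one stage. The saddle point has a single imaginary frequency of 1333i cm-1. We can also ask how the motion in that mode is shared out among the bonds. H3-O5 makes up 51% of the stretching of the three forming and breaking bonds in the imaginary mode, H3-C3 makes up 47% of the stretching of the three forming and breaking bonds in the imaginary mode, and C9-O7 makes up 1% of the stretching of the three forming and breaking bonds in the imaginary mode.

Then come the distances, taking the hydrogen's two partners in turn. Its old bond starts from an H3-C3 distance of 1.10 Å at the reactant end of the path and stands at an H3-C3 distance of 1.29 Å at the transition state. The target for its new bond is an H3-O5 distance of 0.98 Å at the product end of the path. The optimised saddle structure has an H3-O5 distance of 1.34 Å at the transition state. The forecast of 1.35 Å for H3-O5 came out 0.01 Å too long, which counts as a hit.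

The carbon-oxygen bond that breaks starts from a C9-O7 distance of 1.44 Å at the reactant end of the path. In the computed saddle structure we find a C9-O7 distance of 2.02 Å at the transition state. The forecast of 2.02 Å for C9-O7 came out exactly right, which counts as a hit.

A distance is one measure of a bond, and its order is another. Charges are IAO charges and bond orders are Wiberg bond orders in the IAO basis, at B3LYP-D3(BJ)/def2-SVP. The bonds that are made and broken show a bond order of 0.34 for H3-O5 at the transition state, a bond order of 0.48 for H3-C3 and a bond order of 0.35 for C9-O7. The heavy-atom framework shows a bond order of 1.30 for C3-C9, a bond order of 1.46 for O7-C2 and a bond order of 1.47 for C2-O5.

Charges are worth reading in pairs, each atom beside itself at the start. On the hydrogen in transit the calculation sets H3 with a charge of 0.14 e at the reactant end of the path beside H3 with a charge of 0.27 e at the transition state. On the oxygen that parts from the cyano-bearing carbon, O7 with a charge of -0.33 e at the reactant end of the path stands beside O7 with a charge of -0.45 e at the transition state.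

That leaves the question of where on the path the saddle point stands, and the bond orders let us measure it. H3-O5 has covered 42% of the way to its product bond order, H3-C3 has covered 49% of the way to its product bond order, and C9-O7 has covered 61% of the way to its product bond order. On average the three forming and breaking bonds stand at 51% of their change in bond order, with a synchronicity of 0.90 at the transition state. The blind forecast that the transition state would be central holds: the saddle point is central.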